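At the reactant end of the path two separate molecules lie side by side: `[H]/[N:3]=[N+:6](/C(C)(N)N)[CH2-:1]` and the hydrogen molecule `[H][H]`. In the partner that holds the nitrogen atoms the central nitrogen N6 carries a formal positive charge and three neighbours. These are the methylene carbon C1 with its formal negative charge, the nitrogen N3 with its one hydrogen, drawn with a double bond to N6, and a quaternary carbon that holds a methyl group and two amino groups. The product is `CC(N)(N)[N:6]([NH2:3])[CH3:1]`. In it C1 has become a methyl group, N3 an amino group, and both formal charges are gone. Reading the two drawings against each other gives the list of changes. C1-Ha forms, N3-Hb forms, and Hb-Ha breaks. N6-N3 is drawn double on the reactant side and single on the product side. The hydrogen molecule spans the two ends of the chain made of C1, N6 and N3, so the reacting atoms close a ring of five atoms at the transition state.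

The drawings leave several things open. How high is the barrier? Where on the path does the transition state lie? Do the two new bonds to hydrogen and the bond between Hb and Ha change as one event or in sequence?

Two conventions are needed for what comes next. On energies, unless something else is named, an energy here is an electronic energy at B3LYP-D3(BJ)/def2-SVP in the gas phase, and a barrier is counted from the complex of the two partners. On the bonds, bond orders are Wiberg bond orders in the IAO basis.

The place to look on the way up is the gap between each hydrogen atom and the heavy atom it is heading for, set beside the distance within the hydrogen molecule. The calculation finds that 25% into the stretch of the path in which the bonds change, the electronic energy at B3LYP-D3(BJ)/def2-SVP in the gas phase stands at 10.1 kcal/mol above the complex of the two partners; C1-Ha is 2.00 Å long (bond order 0.11), N3-Hb is 1.88 Å long (0.12), Hb-Ha is 0.79 Å long (0.85).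

The next thing to ask for is the top of the profile. For its position the calculation finds that the transition state lies at 57% of the stretch of the path in which the bonds change. Its height comes out as a 17.5 kcal/mol barrier in electronic energy above the complex of the two partners at B3LYP-D3(BJ)/def2-SVP in the gas phase. On the same geometries the calculation also gives a 19.4 kcal/mol barrier in electronic energy above the complex of the two partners at ωB97M-V/def2-TZVP//B3LYP-D3(BJ)/def2-SVP in the gas phase.

How are the three changes shared out at this point? According to the calculation, at the transition state, C1-Ha, N3-Hb and Hb-Ha are about equally far along. The question of sequence is put pair by pair. For the two new bonds, along the path N3-Hb and C1-Ha change together. For the bond of the hydrogen molecule and the new bond to carbon, along the path Hb-Ha and C1-Ha change together.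

What remains is the product side. There the things to read are the methyl group on C1, the amino group on N3, and the distance between the two hydrogen atoms that began as one molecule. The calculation finds that 95% into the stretch of the path in which the bonds change, the electronic energy at B3LYP-D3(BJ)/def2-SVP in the gas phase stands at -17.9 kcal/mol above the complex of the two partners; C1-Ha is 1.28 Å long (bond order 0.86), N3-Hb is 1.13 Å long (0.85), Hb-Ha is 1.52 Å long (0.07).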